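Look at `C[C@@H:3]1[CH:7]=[C:4](c2ccoc2)[CH2:8][C:1](=O)[O:2]1>>C/[CH:3]=[CH:7]/[C:4](c1ccoc1)=[CH2:8].O=[C:1]=[O:2]` and name the bonds that have to be made and broken. Which ones go? C8-C1 breaks and C3-O2 breaks, and those two are the only bonds lost. Which new bonds form between atoms that start apart? None at all. The remaining changes are changes of bond order between atoms that stay joined: C8-C4 rises to a double bond, C7-C3 rises to a double bond, O2-C1 rises to a double bond, and C4-C7 drops to a single bond.

Now read the reactant as drawn. It is a six-membered cyclic ester. Walk round the ring from C1, which carries the carbonyl oxygen, through the ring oxygen O2 to C3, which bears the methyl group and is a stereocentre. Go on to C7, cross the double bond to C4, which bears the furan ring, then pass the methylene carbon C8 and arrive at C1 again.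

What is left when you cut the two bonds? Two fragments. One holds C1, O2 and the carbonyl oxygen: that is carbon dioxide. The other is a chain of four carbons, C3, C7, C4 and C8, with the methyl group on C3 and the furan ring on C4. Its double bonds are C3-C7 and C4-C8, joined through the single bond C4-C7, so the chain is a conjugated diene. Every ring atom has a bond that changes, and the furan ring and the methyl group pass through as drawn.

How high is the barrier to all of that?

No structure was relaxed in a solvent: each number there rests on single points at the gas-phase geometries and is set against the gas phase; energies are electronic, at B3LYP-D3(BJ)/def2-SVP, the barrier counted from the minimum at the reactant end of the path; 0.5 kcal/mol or less counts as about the same.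

The calculation finds a barrier of 32.6 kcal/mol in the gas phase for the path from the ring to the diene and carbon dioxide.

The conductor-like model lowers the barrier by 4.1 kcal/mol in acetonitrile and lowers it by 2.1 kcal/mol in toluene.

SMD lowers the barrier by 2.9 kcal/mol in acetonitrile and lowers it by 1.2 kcal/mol in toluene.

Between the conductor-like model and SMD the barrier differs most for acetonitrile: by 1.2 kcal/mol, SMD's being the higher.

Charges are IAO charges.

The labelled atoms are C1, O2, C3, C7, C4 and C8, the six ring atoms of the ester as drawn: at them C8-C1 and C3-O2 break, C8-C4, C7-C3 and O2-C1 rise to double bonds, and C4-C7 drops to a single bond.

At the transition state the labelled atoms bear 0.23 e more charge, signs aside, than at the reactant end of the path.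

In every 100 steps computed alike whose labelled atoms bear over 0.10 e more charge, signs aside, at the transition state, acetonitrile in the conductor-like model lowers the barrier in 71, raises it in 9 and leaves it about the same in 20: this step belongs to the 71 with the lower barrier; in SMD acetonitrile lowers this step's barrier.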